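On seeing `C#CN(C)C(C)=O` next to `CN=C=CC(C)=O`, the forecaster thought of an acetyl group changing its seat within one molecule. The labelled reaction is `C[C:1](=O)[N:2](C)[C:3]#[CH:9]>>C[C:1](=O)[CH:9]=[C:3]=[N:2]C`. Read off the drawings, N2-C1 breaks and C1-C9 forms. N2-C3 rises to a double bond, and C3-C9 drops to a double bond. The four reacting atoms C1, N2, C3 and C9 make up a ring of four at the saddle point.

The forecaster reasoned that the lone pair on N2 would push electron density toward C9. It reasoned that the same push should make N2-C1 easier to loosen than an ordinary amide bond. The forecaster pictured the carbonyl carbon C1 as a natural partner for C9, and it thought that the carbonyl oxygen could carry charge while the acetyl group bridges the two atoms. Against this, the forecaster judged a ring of four with a bridging acetyl group to be geometrically demanding, and it expected that the linear alkyne would have to bend. From these two sides it guessed its value for the barrier. The forecaster pictured a symmetric-looking bridge, so it expected both changing bonds to be stretched, and it expected the new bond to be the longer of the two. It expected the transition state to be central.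

Now to the geometry of the saddle point. The calculation gives 2.21 Å for C1-C9 and 2.08 Å for N2-C1 at the transition state. One note on terms: by bond order is meant the Wiberg bond order in the IAO basis, by charge the IAO charge, at B3LYP-D3(BJ)/def2-SVP on the data set's geometries. The calculation finds C1-C9 with a bond order of 0.27 at the transition state and N2-C1 with a bond order of 0.30. The two bonds that stay in place come out as N2-C3 with a bond order of 1.40 and C3-C9 with a bond order of 2.22. On how far each has come: C1-C9 has made 23% of its change in bond order, and N2-C1 has made 76% of its change in bond order. On the two side by side: at the transition state, N2-C1 is further along than C1-C9. For the pair as a whole, on average the two forming and breaking bonds stand at 49% of their change in bond order at the transition state. The charges on the bridge come out as C1 with a charge of 0.48 e, N2 with a charge of -0.35 e and C9 with a charge of -0.38 e.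

The next question is how high the saddle point stands. On the convention: barriers are counted from the reactant as the data set optimised it on its own; unless something else is named they are given in electronic energy, in the gas phase, at B3LYP-D3/TZVP. The RGD1 data set reports no path followed from this saddle point at a DFT level; it assigned the saddle point to this reaction with a trained classifier; the energies, at B3LYP-D3/TZVP, are the set's own, and the bond orders and charges are ours, at B3LYP-D3(BJ)/def2-SVP on the set's geometries. The calculation gives a barrier in electronic energy at B3LYP-D3/TZVP in the gas phase (above the reactant as the data set optimised it on its own) that comes to 60.3 kcal/mol. Between the two sides it gives a -12.1 kcal/mol reaction energy in electronic energy at B3LYP-D3/TZVP in the gas phase (between the molecules of the two sides, each as the data set optimised it on its own). For the way back it gives a 72.4 kcal/mol reverse barrier in electronic energy at B3LYP-D3/TZVP in the gas phase (above the product as the data set optimised it on its own).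

That leaves the verdicts, item by item. On the place of the saddle point: the blind forecast that the transition state would be central holds: the saddle point is central. On the new bond: the blind forecast of 2.05 Å for C1-C9 at the transition state is 0.16 Å shorter than the calculated value. On the breaking bond: the forecast of 1.85 Å for N2-C1 is 0.23 Å shorter than the calculated value. On the barrier: the blind forecast of 32.0 kcal/mol for the barrier in electronic energy at B3LYP-D3/TZVP in the gas phase (above the reactant as the data set optimised it on its own) lies 28.3 kcal/mol under the calculated value.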